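`COC(=O)[C:9]1=[C:2](c2ccc(Cl)cc2)[C@@H:3]2O[C@H:4]1[CH:5]=[CH:6]2`

As drawn, a methyl ester group sits on C9 and a para-chlorophenyl group on C2, the two ends of the substituted double bond of the reactant, and C3 and C4, the bridgehead carbons, carry one hydrogen each: `COC(=O)[C:9]1=[C:2](c2ccc(Cl)cc2)[C@@H:3]2O[C@H:4]1[CH:5]=[CH:6]2>>COC(=O)[c:9]1[c:2](-c2ccc(Cl)cc2)[cH:3]o[cH:4]1.[CH:6]#[CH:5]`. The step drawn here, read from left to right, is a retro-Diels-Alder loss of an alkyne from a 7-oxanorbornadiene to a furan. The molecule on the left is a single bicycle in which an oxygen atom bridges two carbons of a six-membered ring. The right side holds two molecules: a furan, which is a five-membered ring with one oxygen atom, and ethyne, made of two carbons and two hydrogens. The furan carries both substituents of the bicycle, and ethyne carries none. Two bonds break, C3-C6 and C4-C5, and these two cuts free the bridge made of C5 and C6 as ethyne. No bond forms between atoms that were unconnected on the left: every connection on the right is already present in the bicycle. Of the four carbons that lose a bond, C3 stands next to the aryl-bearing C2 and C4 next to the ester-bearing C9, whereas C5 and C6 bear one hydrogen each and no substituent. In the furan as written with localised bonds, C3-C2 and C9-C4 rise to double bonds and C2-C9 drops to a single bond. C5-C6 rises from a double to a triple bond. C3 and C4 are drawn as stereocentres in the bicycle, and neither is one in the furan. Energies, geometries and harmonic frequencies alike come from B3LYP-D3(BJ)/def2-SVP, gas phase; both reaction energies are taken between the separate, relaxed molecules of the two sides, the reactant side's energy being taken off the product side's; throughout this class one molecule becomes two. This step's reaction energy is 19.9 kcal/mol in electronic energy and 15.4 kcal/mol with zero-point energy: a correction of -4.5 kcal/mol. Zero-point energy is what vibrations hold even at absolute zero; one molecule ends as two, so some vibrations have turned into free motion, and the product side holds less zero-point energy. Whatever the class, over 8,144 computed steps in which one molecule becomes two, the largest with 24 non-hydrogen atoms, the median of the corrections is -3.8 kcal/mol and four in five fall between -5.0 kcal/mol and -2.4 kcal/mol; without a class to go by, the estimate is the electronic reaction energy less 3.8 kcal/mol, give or take 1.4 kcal/mol. Set apart as this class, 242 counted steps show a median correction of -3.8 kcal/mol, with -4.4 kcal/mol to -3.0 kcal/mol for four in five; the step told here stands under that range. The class's rule gives a further step's reaction energy with zero-point energy as its electronic reaction energy less 3.8 kcal/mol, give or take 0.8 kcal/mol, as far as that range reaches from the median; such a margin covers the correction alone and says nothing of how accurate either reaction energy is. On this step the coarser rule gives 16.1 kcal/mol against 15.4 kcal/mol computed: 0.7 kcal/mol apart, inside the coarser rule's margin of 1.4 kcal/mol. With the class known, 19.9 kcal/mol less 3.8 kcal/mol comes to 16.1 kcal/mol, which leaves 0.7 kcal/mol to the computed 15.4 kcal/mol, inside the class's margin of 0.8 kcal/mol; here the two rules come equally near; since the class's margin is the longer side of the class's range, a step beyond the end nearer the median can still lie inside that margin.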